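How high is the barrier in this amide? Begin with the drawing: `OC(=O)[C@@H](OC(C)(C)C)c1c(c(c([c:5]([NH:3][C:2](=[O:4])[CH2:1]C)c1C)-c1cc(c(cc1)C)C)C)-c1cc(C)c(C)cc1`. The moving part is C2-N3: the carbonyl carbon C2 carries O4 and C1, the methylene of the ethyl group, while N3 carries H3 and the ring carbon C5. The motion is a rotation around the bond from carbon to nitrogen of an N-aryl amide. The ring neighbours of C5 bear a methyl group on one side and a dimethylphenyl group on the other. OrbMol v2 (a neural network potential) provided both geometries and energies.

A forecaster had a note on the starting form, the drawing and the kind of step, and no number. It read the start as the less favoured cis-type amide, with the ring pressed beside C1, and the end as the usual trans-type form, and it took the motion to run downhill. With substituents on both sides of C5, the aryl ring was judged to stand almost perpendicular to the amide plane, which left the nitrogen lone pair committed to the carbonyl, as in an alkyl amide. A perpendicular ring slid past C1 fairly well, the forecaster reasoned, and the end had its own contacts between ring and O4, which limited the advantage of the end. It began from the typical gas-phase barrier of a simple secondary amide, trimmed that a little for crowding around nitrogen that the saddle relieved, and then subtracted the excess energy of the start. At the saddle it pictured resonance lost and nitrogen pyramidalised, which would stretch C2-N3 clearly.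

The scale is gas-phase electronic energy, from the first minimum. The calculation found a saddle point 15.8 kcal/mol above the start. The barrier is that of one initial conformer. The guess for the barrier, 16.0 kcal/mol, was 0.2 kcal/mol too high. The end lies 2.2 kcal/mol below the start. The guess of -2.5 kcal/mol for the end minus the start came out 0.3 kcal/mol too low. The end faces a return barrier of 18.0 kcal/mol. OrbMol v2 was built to copy ωB97M-V/def2-TZVPD. Now follow the atoms through the turn. Before the turn H3 stands on the side of O4, and after the turn C5 does. At the saddle point the torsion angle O4-C2-N3-H3 comes to 47°; it is about -15° before the turn and about 165° after the turn. At the saddle point the torsion angle O4-C2-N3-C5 comes to -69°; it is about -165° before the turn and about 15° after the turn. At the saddle point both groups on N3 lean toward O4, one on each face of the carbonyl plane. C2-N3 moves from 1.37 Å before the turn to 1.46 Å in the transition state and to 1.37 Å after the turn. The forecast of 1.44 Å for the axis at the saddle point proved 0.02 Å too short. Before the turn the total of the bond angles around N3 is 354°, at the transition state about 325°, after the turn 353°. C2-O4 measures 1.20 Å at the saddle, against 1.22 Å before the turn and 1.22 Å after the turn. Before the turn C2-C1 is 1.52 Å, at the transition state 1.50 Å, after the turn 1.51 Å. A turn about C1-C2 comes with the motion. Just one of the two paths over the top was calculated.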